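What has to be made and what has to be broken in `C/[CH:8]=[N:4]\[C@H:3](O)[N:7](C)O>>C[C@@H:8](/[N:4]=[CH:3]/O)[N:7](C)O`? N7-C8 forms and C3-N7 breaks. C8-N4 drops to a single bond, and C3-N4 rises to a double bond. Read off the drawing, N7 with its methyl and hydroxy groups leaves C3 and ends on C8, while C3 keeps its hydroxy group and C8 keeps its methyl group. At the saddle point the reacting atoms form a ring of four atoms.

Any barrier for this shift is a barrier at some level, and a sceptic wants to know where its structures came from. The saddle point and the minima on both sides were optimised at B3LYP-D3(BJ)/def2-SVP in gas phase; every other level is a single point on those structures. How far, then, does the number shift when only the level of the energy changes, and in which direction? And what becomes of the energy difference between the two ends of the path?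

Barriers are counted from the minimum at the reactant end of the path; unless something else is named they are given in electronic energy, in the gas phase, at B3LYP-D3(BJ)/def2-SVP.

Start with what has to be known about the dispersion term: at B3LYP-D3(BJ)/def2-SVP, in electronic energy, the D3(BJ) dispersion term moves the barrier, counted from the minimum at the reactant end of the path, by 0.7 kcal/mol, which counts as about the same. What does M06-2X/def2-TZVP do to the number? Going from B3LYP-D3(BJ)/def2-SVP to M06-2X/def2-TZVP//B3LYP-D3(BJ)/def2-SVP, in electronic energy in the gas phase, raises the barrier, counted from the minimum at the reactant end of the path, by 1.1 kcal/mol. And ωB97M-V/def2-TZVP? Going from B3LYP-D3(BJ)/def2-SVP to ωB97M-V/def2-TZVP//B3LYP-D3(BJ)/def2-SVP, in electronic energy in the gas phase, moves the barrier, counted from the minimum at the reactant end of the path, by 0.1 kcal/mol, which counts as about the same.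

Those are differences, and the heights themselves still have to be stated. The calculation gives the step a barrier in electronic energy above the minimum at the reactant end of the path at B3LYP-D3(BJ)/def2-SVP in the gas phase that comes to 48.9 kcal/mol. Removing the dispersion term leaves a barrier in electronic energy above the minimum at the reactant end of the path at B3LYP/def2-SVP//B3LYP-D3(BJ)/def2-SVP in the gas phase that comes to 49.6 kcal/mol. The next single point brings a barrier in electronic energy above the minimum at the reactant end of the path at M06-2X/def2-TZVP//B3LYP-D3(BJ)/def2-SVP in the gas phase that comes to 50.0 kcal/mol. The remaining single point yields a barrier in electronic energy above the minimum at the reactant end of the path at ωB97M-V/def2-TZVP//B3LYP-D3(BJ)/def2-SVP in the gas phase that comes to 48.8 kcal/mol.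

Where do the two ends of the path stand relative to each other? The optimised structures come with a reaction energy of -6.6 kcal/mol in electronic energy between the minima at the two ends of the path at B3LYP-D3(BJ)/def2-SVP in the gas phase. With the dispersion term removed, the figure is a reaction energy of -6.8 kcal/mol in electronic energy between the minima at the two ends of the path at B3LYP/def2-SVP//B3LYP-D3(BJ)/def2-SVP in the gas phase. The next single point reports a reaction energy of -5.2 kcal/mol in electronic energy between the minima at the two ends of the path at M06-2X/def2-TZVP//B3LYP-D3(BJ)/def2-SVP in the gas phase. The series closes with a reaction energy of -5.4 kcal/mol in electronic energy between the minima at the two ends of the path at ωB97M-V/def2-TZVP//B3LYP-D3(BJ)/def2-SVP in the gas phase.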